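Let us begin at the board with the atoms around the reacting centre of `[N-:2]=[N+:8]=[CH:1][C:7](=O)[CH2:6]COc1ccccc1`. C1 carries one hydrogen and the two nitrogens, N8 and then N2, at the end of the diazo group. On its other side C1 is bonded to C7, the carbonyl carbon. C7 in turn is bonded to C6, a methylene carbon. Beyond C6 stand a second methylene group and the oxygen of the phenoxy group.

We write the step out in full: `O=[C:7]([CH:1]=[N+:8]=[N-:2])[CH2:6]COc1ccccc1>>[N:2]#[N:8].O=[C:7]=[CH:1][CH2:6]COc1ccccc1`.

As drawn, from left to right, this step is a Wolff rearrangement.

Reading across the arrow, C6-C1 forms, and C6-C7 and C1-N8 both break. C7-C1 rises to a double bond, and N8 and N2 end up as dinitrogen. The saddle point and the minima on both sides were optimised at B3LYP-D3(BJ)/def2-SVP in gas phase, and every other level here is a single point on those geometries. What barrier do we find at the level of the geometries? What does each of the other levels give for this saddle point? And how far does each one stand from the geometry's own level?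

Unless something else is named, an energy here is an electronic energy at B3LYP-D3(BJ)/def2-SVP in the gas phase, and a barrier is counted from the reactant at its lowest located minimum. For this saddle point the calculation gives a 44.9 kcal/mol barrier in electronic energy above the reactant at its lowest located minimum at B3LYP-D3(BJ)/def2-SVP in the gas phase. Next on the board we write a 44.2 kcal/mol barrier in electronic energy above the reactant at its lowest located minimum at B3LYP/def2-SVP//B3LYP-D3(BJ)/def2-SVP in the gas phase. Beneath it goes a 41.8 kcal/mol barrier in electronic energy above the reactant at its lowest located minimum at B3LYP-D3(BJ)/6-31G(d)//B3LYP-D3(BJ)/def2-SVP in the gas phase. A further single point gives a 40.6 kcal/mol barrier in electronic energy above the reactant at its lowest located minimum at M06-2X/6-31G(d)//B3LYP-D3(BJ)/def2-SVP in the gas phase. Another line holds a 44.6 kcal/mol barrier in electronic energy above the reactant at its lowest located minimum at ωB97X-D/def2-SVP//B3LYP-D3(BJ)/def2-SVP in the gas phase. The list closes with a 38.0 kcal/mol barrier in electronic energy above the reactant at its lowest located minimum at ωB97X-D/6-311+G(d,p)//B3LYP-D3(BJ)/def2-SVP in the gas phase.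

Now the two sides of the arrow. We start this second column with a reaction energy of -21.6 kcal/mol in electronic energy between the separate, relaxed molecules of the two sides at B3LYP-D3(BJ)/def2-SVP in the gas phase. Under it we note a reaction energy of -26.0 kcal/mol in electronic energy between the separate, relaxed molecules of the two sides at B3LYP/def2-SVP//B3LYP-D3(BJ)/def2-SVP in the gas phase. The next entry is a reaction energy of -22.7 kcal/mol in electronic energy between the separate, relaxed molecules of the two sides at B3LYP-D3(BJ)/6-31G(d)//B3LYP-D3(BJ)/def2-SVP in the gas phase. Then comes a reaction energy of -28.4 kcal/mol in electronic energy between the separate, relaxed molecules of the two sides at M06-2X/6-31G(d)//B3LYP-D3(BJ)/def2-SVP in the gas phase. The column goes on with a reaction energy of -25.1 kcal/mol in electronic energy between the separate, relaxed molecules of the two sides at ωB97X-D/def2-SVP//B3LYP-D3(BJ)/def2-SVP in the gas phase. Its final entry is a reaction energy of -30.5 kcal/mol in electronic energy between the separate, relaxed molecules of the two sides at ωB97X-D/6-311+G(d,p)//B3LYP-D3(BJ)/def2-SVP in the gas phase.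

We return to the barriers and take the lines in the same order, each set beside the geometry's own level. At B3LYP-D3(BJ)/def2-SVP, in electronic energy, the D3(BJ) dispersion term moves the barrier, counted from the reactant at its lowest located minimum, by 0.7 kcal/mol, which counts as about the same. On the next line, set against B3LYP-D3(BJ)/def2-SVP, B3LYP-D3(BJ)/6-31G(d)//B3LYP-D3(BJ)/def2-SVP lowers the barrier, counted from the reactant at its lowest located minimum, by 3.1 kcal/mol, both in electronic energy in the gas phase. One line down, set against B3LYP-D3(BJ)/def2-SVP, M06-2X/6-31G(d)//B3LYP-D3(BJ)/def2-SVP lowers the barrier, counted from the reactant at its lowest located minimum, by 4.3 kcal/mol, both in electronic energy in the gas phase. Then we come to the two remaining lines, and for the upper one, set against B3LYP-D3(BJ)/def2-SVP, ωB97X-D/def2-SVP//B3LYP-D3(BJ)/def2-SVP moves the barrier, counted from the reactant at its lowest located minimum, by 0.3 kcal/mol, which counts as about the same, both in electronic energy in the gas phase. And on the bottom line of the board, set against B3LYP-D3(BJ)/def2-SVP, ωB97X-D/6-311+G(d,p)//B3LYP-D3(BJ)/def2-SVP lowers the barrier, counted from the reactant at its lowest located minimum, by 6.9 kcal/mol, both in electronic energy in the gas phase.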